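`COC(=O)[C@H]1c2c(C)cccc2[C@@H]2CC[C@@]3(C)C[C@]21[C:2](=[CH2:4])C3=O.C[C:9](C)C`

Notes to self on this radical step. How close do C4 and C9 stand at the transition state?

The step as drawn: `COC(=O)[C@H]1c2c(C)cccc2[C@@H]2CC[C@@]3(C)C[C@]21[C:2](=[CH2:4])C3=O.C[C:9](C)C>>COC(=O)[C@H]1c2c(C)cccc2[C@@H]2CC[C@@]3(C)C[C@]21[C:2]([CH2:4][C:9](C)(C)C)C3=O`

The change drawn is an attack of a carbon radical on the methylene carbon of an alkene that bears a carbonyl group.

Read the drawing before touching any numbers. The substrate has the double bond C2=C4, and the tert-butyl radical has its radical centre at C9. One bond forms, C4-C9. Nothing breaks, and C4-C2 drops to a single bond. What sits on these atoms? C4 carries two hydrogens besides C2. C2 is joined to the ketone carbonyl carbon and to a quaternary ring carbon. C9 carries three methyl groups. In the product the radical centre is C2, right next to the ketone carbonyl.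

Two geometric questions come next. How far apart are the two carbons at the transition state, and how much has the drawn double bond stretched there? The computation shows C4-C9 at 2.37 Å in the transition structure, beside C4-C2 measuring 1.35 Å at the saddle. For comparison, the substrate comes in with C4-C2 at 1.32 Å at the reactant end of the path. On the other side of the step stand C4-C9 at 1.57 Å in the path's last minimum and C4-C2 at 1.48 Å at the product end.

Now the energies: how high is the barrier, and where does the step finish? For these numbers, values are gas-phase electronic energy, measured from the two partners' complex. Both energies and geometries were obtained with a neural network potential named OrbMol v2. The two partners face a 3.7 kcal/mol barrier. The step closes with a -25.5 kcal/mol reaction energy, from the first minimum to the last. A single conformer and arrangement of the partners was followed, and a lower one may exist. The potential imitates ωB97M-V/def2-TZVPD.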